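Drawn side by side, `[CH3:2][C@@H:7](C(=O)N(C)C)[Se@:5](C)=[O:8]` and `[CH3:2][C@H:7](C#N)[Se@@:5](C)=[O:8]` have the same core. Se5 bears a methyl group, the oxygen O8 and the carbon C7, and C7 is bonded in turn to the methyl carbon C2. The two molecules part at one place: C7 carries a dimethylcarbamoyl group in the 1-(dimethylcarbamoyl)ethyl member and a cyano group in the 1-cyanoethyl member. The elimination is written in full as `CN(C)C(=O)[C@H:7]([CH3:2])[Se@:5](C)=[O:8]>>CN(C)C(=O)[CH:7]=[CH2:2].C[Se:5][OH:8]`, and `C[Se@:5]([C@@H:7](C#N)[CH3:2])=[O:8]>>N#C[CH:7]=[CH2:2].C[Se:5][OH:8]` is its counterpart. H2-O8 forms, H2-C2 breaks and C7-Se5 breaks, and the reacting atoms make up a ring of five atoms. C2-C7 rises to a double bond and Se5-O8 drops to a single bond, and `C[Se]O` leaves beside the alkene. C7, the atom that carries the varied group, loses its bond to selenium.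

From these structures the forecaster reasoned that electron density would build up on C7 as the bond to selenium lengthened. The forecaster judged the cyano group to be the stronger acceptor at that carbon. The forecaster argued that the nitrogen lone pair of the dimethylamide group would blunt that group's pull on C7. The forecaster expected an attraction between the amide oxygen and selenium in the reactant, which would lower the reference minimum and raise the apparent barrier. The forecaster concluded that the 1-cyanoethyl member should have the lower barrier; it guessed a figure for the gap as well.

Unless something else is named, an energy here is an electronic energy at ωB97M-V/def2-TZVP on geometries from B3LYP-D3(BJ)/def2-SVP in the gas phase, and a barrier is counted from the reactant at its lowest located minimum. The order of the two barriers: the blind forecast that the 1-cyanoethyl member would have the lower barrier holds: the barrier in electronic energy above the reactant at its lowest located minimum at ωB97M-V/def2-TZVP//B3LYP-D3(BJ)/def2-SVP in the gas phase for the 1-(dimethylcarbamoyl)ethyl member, 28.3 kcal/mol, is higher than that for the 1-cyanoethyl member, 25.6 kcal/mol. As to the size of the gap, the blind forecast of 2.5 kcal/mol for the gap by which the 1-cyanoethyl member would lie below the other, both barriers taken in electronic energy above the reactant at its lowest located minimum at ωB97M-V/def2-TZVP//B3LYP-D3(BJ)/def2-SVP in the gas phase, came out 0.2 kcal/mol too small, which counts as a hit. Read from one member to the other, the barrier in electronic energy above the reactant at its lowest located minimum at ωB97M-V/def2-TZVP//B3LYP-D3(BJ)/def2-SVP in the gas phase of the 1-(dimethylcarbamoyl)ethyl member lies 2.7 kcal/mol above that of the 1-cyanoethyl member.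

What happens at the two transition states? The bond orders are of Wiberg's kind, in the IAO basis, at B3LYP-D3(BJ)/def2-SVP. The varied group stands on C7. The bonds to ask about next are C7-Se5, then H2-C2, then H2-O8, and then how evenly the three change. The two members are about the same in the mean share of their change in bond order that the three forming and breaking bonds have made, the share of its change in bond order that H2-O8 has made, the share of its change in bond order that H2-C2 has made, the share of its change in bond order that C7-Se5 has made and the synchronicity, all at the transition state. On the place along the path, the transition state is central in both members. H2-O8, H2-C2 and C7-Se5 are about equally far along at the transition state of the 1-cyanoethyl member.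

Where the step ends is the next question, with the separate products on one side and the reactant on the other. The reaction energy in electronic energy between the separate, relaxed molecules of the two sides at ωB97M-V/def2-TZVP//B3LYP-D3(BJ)/def2-SVP in the gas phase for the 1-cyanoethyl member, 2.3 kcal/mol, is lower than that for the 1-(dimethylcarbamoyl)ethyl member, 6.4 kcal/mol. The last question is how the barriers read at the level of the geometries. The barrier in electronic energy above the reactant at its lowest located minimum at B3LYP-D3(BJ)/def2-SVP in the gas phase for the 1-cyanoethyl member, 16.1 kcal/mol, is lower than that for the 1-(dimethylcarbamoyl)ethyl member, 20.5 kcal/mol.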